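I write the step down: `C[O:5][C@@:1]([O-:9])([C:4](C)=[O:6])[CH:8]1OCCO1>>C[O:5][C:1](=[O:9])[C@@:4](C)([O-:6])[CH:8]1OCCO1`. C1 carries four groups: the methoxy oxygen O5, the oxide oxygen O9, the ring carbon C8 and the carbonyl carbon C4. C4 holds a methyl group and the carbonyl oxygen O6. The ring is five-membered, with two oxygens in it. On the right, C4 carries the methyl group, O6, C8 and C1, and C1 carries O5 and O9. The formal negative charge stands on O9 on the left and on O6 on the right. So C8-C4 forms and C1-C8 breaks. O9-C1 rises to a double bond, and C4-O6 drops to a single bond. The step drawn here, read from left to right, is a 1,2-shift of a carbon group in the alkoxide adduct of an aliphatic 1,2-diketone, the migration step of the benzilic ester rearrangement.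

What is open? How high is the climb from the left structure to the saddle point? Does that height depend on the kind of energy I quote? Does it depend on the level, with the geometries kept? I take these one at a time.

I fix my terms now: unless something else is named, an energy here is an electronic energy at ωB97M-V/def2-TZVP on geometries from B3LYP-D3(BJ)/ma-def2-SVP (with p functions on hydrogen) in a conductor-like polarizable continuum model of water, and a barrier is counted from the reactant at its lowest located minimum; the geometries were optimised in that medium too. The bare electronic energy comes first. The calculation gives a barrier of 25.4 kcal/mol in electronic energy above the reactant at its lowest located minimum at ωB97M-V/def2-TZVP//B3LYP-D3(BJ)/ma-def2-SVP (with p functions on hydrogen) in a conductor-like polarizable continuum model of water.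

Now I walk through the kinds of energy. With zero-point energy I have a barrier of 24.3 kcal/mol in electronic energy with zero-point energy above the reactant at its lowest located minimum at ωB97M-V/def2-TZVP//B3LYP-D3(BJ)/ma-def2-SVP (with p functions on hydrogen) in a conductor-like polarizable continuum model of water. Enthalpy is next, and I write down a barrier of 24.1 kcal/mol in enthalpy above the reactant at its lowest located minimum at ωB97M-V/def2-TZVP//B3LYP-D3(BJ)/ma-def2-SVP (with p functions on hydrogen) in a conductor-like polarizable continuum model of water.

The free energy of activation is the free-energy difference between the saddle point and the reactant. The harmonic treatment comes with a barrier of 24.3 kcal/mol in free energy (harmonic, 1 atm) above the reactant at its lowest located minimum at ωB97M-V/def2-TZVP//B3LYP-D3(BJ)/ma-def2-SVP (with p functions on hydrogen) in a conductor-like polarizable continuum model of water. The treatment of the low modes enters with a barrier of 24.3 kcal/mol in free energy (low modes after Grimme, 1 atm) above the reactant at its lowest located minimum at ωB97M-V/def2-TZVP//B3LYP-D3(BJ)/ma-def2-SVP (with p functions on hydrogen) in a conductor-like polarizable continuum model of water. The standard state is my last switch. For the harmonic form I note a barrier of 24.3 kcal/mol in free energy (harmonic, 1 M) above the reactant at its lowest located minimum at ωB97M-V/def2-TZVP//B3LYP-D3(BJ)/ma-def2-SVP (with p functions on hydrogen) in a conductor-like polarizable continuum model of water. For the low-mode form I note a barrier of 24.3 kcal/mol in free energy (low modes after Grimme, 1 M) above the reactant at its lowest located minimum at ωB97M-V/def2-TZVP//B3LYP-D3(BJ)/ma-def2-SVP (with p functions on hydrogen) in a conductor-like polarizable continuum model of water.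

Next comes the level. I keep the structures and change only the method behind the energy. The barrier in electronic energy above the reactant at its lowest located minimum in a conductor-like polarizable continuum model of water, always with the saddle point and the minima on both sides as optimised at B3LYP-D3(BJ)/ma-def2-SVP (with p functions on hydrogen), comes to 20.6 kcal/mol at B3LYP-D3(BJ)/ma-def2-SVP (with p functions on hydrogen), 19.3 kcal/mol at B3LYP-D3(BJ)/def2-TZVP, 20.7 kcal/mol at PBE0-D3(BJ)/def2-TZVP, 23.8 kcal/mol at ωB97X-D/def2-TZVP and 25.4 kcal/mol at ωB97M-V/def2-TZVP.

Now I turn to where the step leads. The step has a reaction energy in electronic energy between the minima at the two ends of the path at B3LYP-D3(BJ)/ma-def2-SVP (with p functions on hydrogen) in a conductor-like polarizable continuum model of water that comes to -9.8 kcal/mol. The path ends with a reaction energy in electronic energy between the minima at the two ends of the path at ωB97M-V/def2-TZVP//B3LYP-D3(BJ)/ma-def2-SVP (with p functions on hydrogen) in a conductor-like polarizable continuum model of water that comes to -8.9 kcal/mol.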